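`C[N+:3]([CH-:7][C:5](Cl)=[CH2:4])=[CH2:9]>>C[N:3]1[CH:7]=[C:5](Cl)[CH2:4][CH2:9]1`

`C[N+:3]([CH-:7][C:5](F)=[CH2:4])=[CH2:9]>>C[N:3]1[CH:7]=[C:5](F)[CH2:4][CH2:9]1`

Read from left to right, both reactions drawn here are of one class: each is a 1,5-electrocyclisation of a C-vinyl azomethine ylide.

One atom distinguishes the two structures: C5 bears chlorine in the chloro member and fluorine in the fluoro member. Each reactant is an open-chain azomethine ylide with formal charges on two neighbouring atoms: N3, positive, carries a methyl group and a double bond to the methylene C9, and C7, negative, links N3 to C5. C5 is double-bonded to the terminal methylene C4, so the chain runs C9, N3, C7, C5, C4. In both members the new bond C9-C4 forms and closes this chain into a ring. N3-C9 drops to a single bond, C5-C4 drops to a single bond, and C7-C5 rises to a double bond; no bond breaks. The halogen stands on C5, which is directly bonded to C4, one end of the new bond. Each product is a neutral five-membered ring with a methyl group on nitrogen and the halogen on a carbon of the ring double bond.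

The numbers compared are electronic energies at B3LYP-D3(BJ)/def2-SVP; each structure is the one optimised in the gas phase, with the solvent model added by a single-point calculation; the zero of both barriers is the reactant at its lowest located minimum; two barriers that lie 1.0 kcal/mol or less apart count as too close to call.

In the gas phase one finds a barrier of 10.6 kcal/mol for the chloro member and of 12.8 kcal/mol for the fluoro member; between the two lies a gap of 2.2 kcal/mol, the chloro member being the lower.

In a conductor-like polarizable continuum model of toluene the barrier is 10.8 kcal/mol for the chloro member and 13.2 kcal/mol for the fluoro member: the chloro member has the lower barrier, by 2.4 kcal/mol.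

Between the gas phase and the conductor-like model of toluene the two barriers move by +0.2 kcal/mol (the chloro member) and +0.4 kcal/mol (the fluoro member); the fluoro member's barrier less the chloro member's makes a gap of +2.2 kcal/mol before the change and of +2.4 kcal/mol after, a move of 0.2 kcal/mol.

With 141 pairs of 99 reactions of this class counted, the same change of medium moves a barrier by 0.2 kcal/mol in the median and a pair's gap by 0.2 kcal/mol, sizes without sign; eight of ten gaps move by 0.5 kcal/mol or less; the order that is called in the gas phase, in 72 pairs, stands in the conductor-like model of toluene in 62, is turned round in none and is too close to call in 10; this pair is among those counted.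

As for a further pair of this class, the gap in the gas phase carries over to the conductor-like model of toluene as it is, within 0.5 kcal/mol in eight cases of ten; the barriers themselves move no further in this class: 0.2 kcal/mol in the median against 0.2 kcal/mol; what is counted is what the change of medium does to a pair's gap, not the error of the continuum model.

Here the gap moves by 0.2 kcal/mol, which is within the allowance of 0.5 kcal/mol; the chloro member has the lower barrier in the gas phase and in the conductor-like model of toluene alike: the order holds.

How often such an estimate holds was counted on some computed cases of the class; for further cases it may hold less often.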